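`C=CC[N:9]=[N+:3]=[N-:1].C[C:6]#[C:7]c1ccco1`

Five atoms make up the ring in which the bonds change here: N9, N3 and N1 of the azide `C=CC[N:9]=[N+:3]=[N-:1]`, and C6 and C7 of the alkyne `C[C:6]#[C:7]c1ccco1`. The azide carries its allyl group on N9, and N1 stands at the open end of the nitrogen chain. The alkyne has two different ends: C6 bears a methyl group and C7 a furan ring. Two orientations of the partners are open, and each closes the ring through a different pair of bonds.

Path 1 is drawn as `C=CC[N:9]=[N+:3]=[N-:1].C[C:6]#[C:7]c1ccco1>>C=CC[n:9]1[n:3][n:1][c:7](-c2ccco2)[c:6]1C`. Here N9-C6 forms and N1-C7 forms, and the methyl group ends up on the ring carbon beside the allyl-bearing nitrogen. Path 2 is drawn as `C=CC[N:9]=[N+:3]=[N-:1].C[C:6]#[C:7]c1ccco1>>C=CC[n:9]1[n:3][n:1][c:6](C)[c:7]1-c1ccco1`. Here N9-C7 forms and N1-C6 forms, and the furan ring takes that place beside the allyl-bearing nitrogen. The bonds N9-N3, N3-N1 and C6-C7 stand in the ring of each product as well, and the triple bond of the alkyne is gone from the drawing. Three questions stand open. How far have the new bonds come at each transition state? How high is the barrier on each path? And what, if anything, sets the two transition states apart?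

A note on terms belongs here: charges are IAO charges and bond orders are Wiberg bond orders in the IAO basis, at B3LYP-D3(BJ)/def2-SVP.

Take path 1, where N9 meets C6 and N1 meets C7. In the optimised structure, N9-C6 at the transition state of path 1, 2.20 Å, and N1-C7, 2.23 Å, are about the same. On path 2 the partners meet the other way round, N9 with C7 and N1 with C6, and the calculation finds that N9-C7 at the transition state of path 2, 2.24 Å, is longer than N1-C6, 2.13 Å.

How high do these two saddle points stand? The energies need their convention: what follows is electronic energy at ωB97M-V/def2-TZVP on geometries from B3LYP-D3(BJ)/def2-SVP in the gas phase, with each barrier counted from the separated molecules, wherever nothing else is named. On that footing, the barrier in electronic energy above the separated molecules at ωB97M-V/def2-TZVP//B3LYP-D3(BJ)/def2-SVP in the gas phase on path 1, 18.7 kcal/mol, and that on path 2, 19.6 kcal/mol, are about the same. Put as a gap, the barrier in electronic energy above the separated molecules at ωB97M-V/def2-TZVP//B3LYP-D3(BJ)/def2-SVP in the gas phase of path 2 and that of path 1 lie 0.9 kcal/mol apart, which counts as about the same. Path 1 and path 2 lie too close to name a winner.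

What distinguishes the two transition states, then? Position along the path comes next: the transition state is early in both paths. For the pairs of new bonds, at the transition state of path 1, N1-C7 and N9-C6 are about equally far along, and at the transition state of path 2, N1-C6 and N9-C7 are about equally far along. Turning to the nitrogen ends of the azide, the two paths are about the same in the charge on N9 and the charge on N1, all at the transition state. The alkyne carbons are the next atoms to ask about, with C6 bearing the methyl group and C7 the furan ring on each path. Path 1 shows C6 with a charge of 0.00 e at the transition state of path 1 and C7 with a charge of -0.10 e. Path 2 shows C7 with a charge of -0.06 e at the transition state of path 2 and C6 with a charge of -0.02 e.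

The two products contain the same atoms and differ in the places of their two ring substituents. How do they compare in energy? The reaction energy in electronic energy between the separate, relaxed molecules of the two sides at ωB97M-V/def2-TZVP//B3LYP-D3(BJ)/def2-SVP in the gas phase on path 2, -74.5 kcal/mol, is higher than that on path 1, -75.9 kcal/mol. A final look at the two barriers comes from the geometry optimisation itself: the barrier in electronic energy above the separated molecules at B3LYP-D3(BJ)/def2-SVP in the gas phase on path 1, 12.9 kcal/mol, and that on path 2, 13.4 kcal/mol, are about the same.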